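Notes on this one, starting from the groups at the reacting atoms as drawn: `O=[C:4]([N:9]=[N+:5]=[N-:2])[c:6]1ccccc1Cl>>[N:2]#[N:5].O=[C:4]=[N:9][c:6]1ccccc1Cl`. C4 is a carbonyl carbon: it carries its oxygen, the azide chain through N9, and the aromatic ring through C6. N9 is the azide nitrogen bonded to C4, and its other neighbour is N5. N5 holds the formal plus charge, and N2, at the end of the chain, holds the formal minus charge. C6 is the ring carbon that carries the carbonyl group, and it has no hydrogen on it. The ring carbon right next to C6 bears a chlorine, so the ring's one other substituent stands directly beside a reacting atom. The remaining four ring carbons each carry a hydrogen. The left side is one molecule, `[N-]=[N+]=NC(=O)c1ccccc1Cl`, an acyl azide with an ortho-chlorophenyl group. The right side is two molecules: `N#N`, dinitrogen, and `O=C=Nc1ccccc1Cl`, an aryl isocyanate.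

The step drawn here, read from left to right, is a Curtius rearrangement.

Now bond by bond. C6-N9 forms, and this new bond puts the aromatic ring on nitrogen. C6-C4 breaks, and the ring comes off the carbonyl carbon. N9-N5 breaks, and N5 and N2 leave as the dinitrogen molecule. That makes two bonds breaking and one forming, all in the same step. Two further bonds stay in place and change their order: C4-N9 rises to a double bond, and N5-N2 rises to a triple bond.

Atom by atom, for my own bookkeeping. C4 has three neighbours on the left, namely its oxygen, N9 and C6, and two on the right, its oxygen and N9. Its double bond to oxygen is drawn the same on both sides. N9 keeps C4 as a neighbour and exchanges N5 for C6. C6 exchanges C4 for N9, and its two ring neighbours stay. The formal charges on N5 and N2 are gone on the right, where both product molecules are drawn neutral. The chlorine stays on its carbon, still next to C6, and in the product that ring position stands beside the isocyanate nitrogen N9.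

Counted from the minimum at the reactant end of the path, the energies are electronic, at B3LYP-D3(BJ)/def2-SVP in the gas phase; how far a bond has come is measured by the share made of its change in Wiberg bond order from end to end of the path. 35.8 kcal/mol is the barrier, -53.5 kcal/mol the reaction energy. The saddle point in numbers: C6-N9 2.10 Å (bond order 0.19), C6-C4 1.56 Å (bond order 0.79) and N9-N5 1.77 Å (bond order 0.52). At the saddle point the three forming and breaking bonds have come 34% of their way on the mean; its class, 165 steps computed alike, has a median of 35%, with eight of ten from 33% to 36%: this step lies at the lower edge of that span, within a point of its end. Cut in two at their median reaction energy, -47.7 kcal/mol, these steps stand so: the more downhill half has its saddle points at a median of 35%, the other half at 35%: within a point of each other: in this class the two halves do not part; this step is of the more downhill half. Three classes, computed alike and ordered by their median reaction energies, each with that median and, behind it, the median of how far the bonds have come at its saddle points: this step's own class, 165 steps: -47.7 kcal/mol, 35%; 195 steps of the kind a rearrangement of an isocyanide to a nitrile: -19.3 kcal/mol, 61%; 42 steps of the kind a Chugaev elimination: +2.6 kcal/mol, 45%. On a next step of this step's class allow for 2 points to either side of the class's median: eight of ten or more of its steps lie within that. This step's barrier is better taken from ωB97M-V/def2-TZVP, which on the same geometries gives 26.4 kcal/mol. For steps of this kind ωB97M-V/def2-TZVP puts the reaction energy about 8 kcal/mol lower than B3LYP-D3(BJ)/def2-SVP does, which would make it about -62 kcal/mol for this step. At ωB97M-V/def2-TZVP the median reaction energy for this step's class would be about -56 kcal/mol in place of -47.7 kcal/mol.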